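Start with what you can read off the drawing. Here is the diene, `CO[C:9]1=[CH:8]C[CH:6]=[CH:3]1`: a ring of five atoms with a methoxy group on C9. C8 and C3 are the neighbours of C9, C6 is joined to C3, and a methylene group links C6 back to C8. Here is its partner, `c1coc(C[CH:7]=[O:5])n1`: an aldehyde, with C7 double-bonded to O5 and a methylene group on C7 that carries the oxazole ring.

What can these two do? The diene ends C8 and C6 each have to meet one end of the carbon-oxygen double bond. Two bonds form, and the reacting atoms make a ring of six atoms at the transition state. There are two ways to pair them. On the meta paths, C8-C7 and C6-O5 form, as in `CO[C:9]1=[CH:8]C[CH:6]=[CH:3]1.c1coc(C[CH:7]=[O:5])n1>>CO[C:9]1=[CH:3][C@@H:6]2C[C@H:8]1[C@H:7](Cc1ncco1)[O:5]2`. On the para paths, C6-C7 and C8-O5 form, as in `CO[C:9]1=[CH:8]C[CH:6]=[CH:3]1.c1coc(C[CH:7]=[O:5])n1>>CO[C:9]1=[CH:3][C@@H:6]2C[C@H:8]1[O:5][C@@H:7]2Cc1ncco1`. In both pairings C9-C3 rises to a double bond. C8-C9 drops to a single bond, C3-C6 drops to a single bond and C7-O5 drops to a single bond. Each pairing goes by two names, endo and exo, which gives four paths from the same two molecules.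

What would you guess from the structures alone? The forecaster reasoned that the methoxy group would build up electron density most strongly at C8. The forecaster reasoned that C7 would be the electron-poor end of the carbonyl and that O5 would be the electron-rich end. C8 should then bond to C7 and O5 should bond to C6 on the meta paths. The para paths should fight the charge distribution and should show clearly higher barriers. The forecaster thought that the methylene linker would offer little orbital stabilization to the endo paths. Exo should lie slightly below endo within each pair, and the gap between meta and para should be larger than the gap between endo and exo.

What follows is electronic energy at ωB97M-V/def2-TZVP on geometries from B3LYP-D3(BJ)/def2-SVP in the gas phase, with each barrier counted from the separated molecules, wherever nothing else is named. On the order of the four barriers, the blind forecast that the barriers would rise in the order the exo meta path, the endo meta path, the exo para path and the endo para path does not hold: in rising order of the barrier in electronic energy above the separated molecules at ωB97M-V/def2-TZVP//B3LYP-D3(BJ)/def2-SVP in the gas phase: the exo meta path, 14.1 kcal/mol, and the endo meta path, 14.2 kcal/mol, about the same; the endo para path, 20.0 kcal/mol; the exo para path, 23.8 kcal/mol.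

How close do the two meta paths come? The barrier in electronic energy above the separated molecules at ωB97M-V/def2-TZVP//B3LYP-D3(BJ)/def2-SVP in the gas phase of the exo meta path and that of the endo meta path lie 0.1 kcal/mol apart, which counts as about the same. The exo meta path and the endo meta path lie too close to name a winner. And the para paths? The barrier in electronic energy above the separated molecules at ωB97M-V/def2-TZVP//B3LYP-D3(BJ)/def2-SVP in the gas phase of the exo meta path lies 5.9 kcal/mol below that of the endo para path. The barrier in electronic energy above the separated molecules at ωB97M-V/def2-TZVP//B3LYP-D3(BJ)/def2-SVP in the gas phase of the exo meta path lies 9.7 kcal/mol below that of the exo para path.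

Now step inside the transition states. In what comes next, by bond order is meant the Wiberg bond order in the IAO basis, by charge the IAO charge, at B3LYP-D3(BJ)/def2-SVP. The transition state is central in all four paths. How far has each new bond come? Take the meta paths: C8-C7 stands at 58% of its change in bond order at the transition state of the endo meta path, and C6-O5 stands at 29% of its change in bond order. C8-C7 stands at 62% of its change in bond order at the transition state of the exo meta path, and C6-O5 stands at 28% of its change in bond order. Take the para paths: C6-C7 stands at 58% of its change in bond order at the transition state of the endo para path, and C8-O5 stands at 35% of its change in bond order. C6-C7 stands at 58% of its change in bond order at the transition state of the exo para path, and C8-O5 stands at 35% of its change in bond order.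

What sits on the carbonyl oxygen at these points? The meta paths show O5 with a charge of -0.52 e at the transition state of the endo meta path and O5 with a charge of -0.54 e at the transition state of the exo meta path. The para paths show O5 with a charge of -0.49 e at the transition state of the endo para path and O5 with a charge of -0.49 e at the transition state of the exo para path.

Does the charge on O5 go along with the barrier here?

Among the four paths, in every pair that differs in both, the lower barrier in electronic energy above the separated molecules at ωB97M-V/def2-TZVP//B3LYP-D3(BJ)/def2-SVP in the gas phase goes with the more negative charge on O5 at the transition state; in one further pair the barrier differs though that charge does not.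

Now the reaction energies. Across the four products, in rising order of the reaction energy in electronic energy between the separate, relaxed molecules of the two sides at ωB97M-V/def2-TZVP//B3LYP-D3(BJ)/def2-SVP in the gas phase: the endo meta path, -16.7 kcal/mol; the exo meta path, -15.5 kcal/mol, and the endo para path, -15.0 kcal/mol, about the same; the exo para path, -13.7 kcal/mol.

Does the reaction energy go along with the barrier here?

Among the four paths, in every pair that differs in both, the lower barrier in electronic energy above the separated molecules at ωB97M-V/def2-TZVP//B3LYP-D3(BJ)/def2-SVP in the gas phase goes with the lower reaction energy between the separate, relaxed molecules of the two sides; in one further pair the barrier differs though the reaction energy does not.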